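`C[S@@:1]([CH2:9][CH:4]=[CH2:8])=[N:5]C=O`

S1 carries three groups in the reactant: a methyl group, an allyl group joined through C9, and N5, which is double-bonded to S1 and bears a formyl group. The double bond of the allyl group lies between C4 and C8, with C8 as its terminal carbon. The step is drawn as `C[S@@:1]([CH2:9][CH:4]=[CH2:8])=[N:5]C=O>>C[S:1][N:5](C=O)[CH2:8][CH:4]=[CH2:9]`. On the right, N5 carries S1, the formyl group and C8, while S1 keeps its methyl group. C8-N5 forms and C9-S1 breaks in the same step; as drawn, C4-C9 rises to a double bond, and C8-C4 and S1-N5 each drop to a single bond. The step drawn here, read from left to right, is a [2,3] rearrangement of an allyl sulfilimine to an N-allyl sulfenamide.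

The forecaster pictured the reactant as ylide-like, with a polar and rather weak sulfur-nitrogen bond. It reasoned that the nitrogen would be nucleophilic enough to attack the alkene end through a cyclic transition state. The forecaster expected the sulfur-carbon bond to stretch readily. It thought the formyl group should temper the nucleophilicity slightly and raise the barrier a little. The forecaster concluded that the barrier would be easily reached on heating. The forecaster argued that the whole step should be clearly downhill. It reasoned that a stronger carbon-nitrogen bond would replace the sulfur-carbon bond. It expected amide-type conjugation at nitrogen and the loss of charge separation to add to this.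

For the climb itself, energies are given in electronic energy at ωB97M-V/def2-TZVP//B3LYP-D3(BJ)/def2-SVP in the gas phase, unless something else is named, and a barrier is counted from the reactant at its lowest located minimum. For the saddle point of this step, the calculation finds a barrier of 25.7 kcal/mol in electronic energy above the reactant at its lowest located minimum at ωB97M-V/def2-TZVP//B3LYP-D3(BJ)/def2-SVP in the gas phase. The blind forecast of 17.0 kcal/mol for the barrier in electronic energy above the reactant at its lowest located minimum at ωB97M-V/def2-TZVP//B3LYP-D3(BJ)/def2-SVP in the gas phase was 8.7 kcal/mol too low.

The bare electronic energy is the first kind on the ladder. Zero-point energy comes next, with a barrier of 24.7 kcal/mol in electronic energy with zero-point energy above the reactant at its lowest located minimum at ωB97M-V/def2-TZVP//B3LYP-D3(BJ)/def2-SVP in the gas phase. Enthalpy follows, and the calculation reports a barrier of 24.5 kcal/mol in enthalpy above the reactant at its lowest located minimum at ωB97M-V/def2-TZVP//B3LYP-D3(BJ)/def2-SVP in the gas phase. Free energy in its harmonic form gives a barrier of 24.6 kcal/mol in free energy (harmonic, 1 atm) above the reactant at its lowest located minimum at ωB97M-V/def2-TZVP//B3LYP-D3(BJ)/def2-SVP in the gas phase. Going from electronic energy to free energy (harmonic, 1 atm) at B3LYP-D3(BJ)/def2-SVP in the gas phase lowers the barrier, counted from the reactant at its lowest located minimum, by 1.1 kcal/mol. With the low modes treated after Grimme, the step shows a barrier of 24.8 kcal/mol in free energy (low modes after Grimme, 1 atm) above the reactant at its lowest located minimum at ωB97M-V/def2-TZVP//B3LYP-D3(BJ)/def2-SVP in the gas phase. Going from electronic energy to free energy (low modes after Grimme, 1 atm) at B3LYP-D3(BJ)/def2-SVP in the gas phase moves the barrier, counted from the reactant at its lowest located minimum, by 0.9 kcal/mol, which counts as about the same.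

The standard state of a free energy for dissolved species is the reference concentration to which each species is referred, in place of a reference pressure for a gas. On that reference, the harmonic treatment gives a barrier of 24.6 kcal/mol in free energy (harmonic, 1 M) above the reactant at its lowest located minimum at ωB97M-V/def2-TZVP//B3LYP-D3(BJ)/def2-SVP in the gas phase. The treatment of the low modes after Grimme yields a barrier of 24.8 kcal/mol in free energy (low modes after Grimme, 1 M) above the reactant at its lowest located minimum at ωB97M-V/def2-TZVP//B3LYP-D3(BJ)/def2-SVP in the gas phase.

The barriers so far count from the reactant at its lowest located minimum. A second starting point is the reactant end of the path itself, which carries a barrier of 25.7 kcal/mol in electronic energy above the minimum at the reactant end of the path at ωB97M-V/def2-TZVP//B3LYP-D3(BJ)/def2-SVP in the gas phase.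

The step leads to the sulfenamide `C=CCN(C=O)SC`. The path shows a reaction energy in electronic energy between the minima at the two ends of the path at ωB97M-V/def2-TZVP//B3LYP-D3(BJ)/def2-SVP in the gas phase that comes to -19.1 kcal/mol. The path also shows a reaction energy in electronic energy between the minima at the two ends of the path at B3LYP-D3(BJ)/def2-SVP in the gas phase that comes to -25.8 kcal/mol. The two sides show a reaction energy in electronic energy between the separate, relaxed molecules of the two sides at ωB97M-V/def2-TZVP//B3LYP-D3(BJ)/def2-SVP in the gas phase that comes to -22.3 kcal/mol. The blind forecast of -24.0 kcal/mol for the reaction energy in electronic energy between the separate, relaxed molecules of the two sides at ωB97M-V/def2-TZVP//B3LYP-D3(BJ)/def2-SVP in the gas phase was 1.7 kcal/mol too low, which counts as a hit.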